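`[H]/N=[C:3](\C)[NH:9][CH:5]=O`

The ring of four reacting atoms at the saddle point is made of C3, N9, C5 and H5, and the reaction that holds it is drawn as `[H]/N=[C:3](\C)[NH:9][CH:5]=O>>[H]/N=[CH:3]\C.O=[C:5]=[NH:9]`. In this step, as in every member of its class, a carbon-hydrogen bond forms, a carbon-hydrogen bond breaks, a carbon-nitrogen bond breaks and a carbon-nitrogen single bond becomes a double bond; the members are steps that start from one molecule, all from two public data sets and recomputed here. Of a structure only the changing bonds, and which of them have an atom in common, decide on membership; 10 non-hydrogen atoms is the largest member's size. The reactant is one open-chain molecule, an amidine with a formyl group on one of its nitrogens. C3 is the amidine carbon: it carries a methyl group, a double bond to a nitrogen that bears one hydrogen, and a single bond to N9. N9 bears a hydrogen of its own and links C3 to C5. C5 is the formyl carbon, with a double bond to oxygen and with H5 as its one hydrogen. C5-H5 breaks and C3-H5 forms. C3-N9 breaks as well, which cuts the molecule in two. N9-C5 rises to a double bond. One product is an imine, in which C3 now bears the former H5 where N9 stood. The other is isocyanic acid, a chain of N9, C5 and oxygen joined by two double bonds. Both barriers count from the minimum at the reactant end of the path, at B3LYP-D3(BJ)/def2-SVP in the gas phase, with geometries and harmonic frequencies of that level; in this class one molecule passes through the saddle point. No vibration is ever at rest; what all of them keep at absolute zero is the zero-point energy, and its change enters the barrier. For this step the calculation gives 85.8 kcal/mol in electronic energy and 80.6 kcal/mol with zero-point energy: its correction is -5.2 kcal/mol. Over 83 counted steps of the class: a median correction of -4.1 kcal/mol, -5.1 kcal/mol to -3.6 kcal/mol for four in five; this step's correction lies under that range. With only the electronic barrier of a further step in hand: take off 4.1 kcal/mol, keep 1.0 kcal/mol as margin; at least four of five counted steps lay inside. For this step the median correction gives 81.7 kcal/mol, the computed barrier 80.6 kcal/mol: a gap of 1.1 kcal/mol, outside the margin.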